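The bonds at stake in `CCC/C(C)=[C:5]1/[CH2:8][C:9](=O)[O:4]1>>CCCC(C)=[C:5]=[O:4].O=[C:9]=[CH2:8]` are C8-C5 and C9-O4, which break, and C8-C9 and O4-C5, which end as double bonds. As drawn, from left to right, this step is a [2+2] cycloreversion of a 4-alkylidene beta-lactone to two ketenes.

The reactant, `CCC/C(C)=[C:5]1/[CH2:8][C:9](=O)[O:4]1`, holds a four-membered ring of C5, C8, C9 and O4. The ring oxygen O4 links C5 to C9 on one side, and the methylene carbon C8 links the same two carbons on the other. C9 is the carbonyl carbon of the lactone: beyond its two ring bonds it carries an unlabelled oxygen through a double bond outside the ring, and that oxygen remains on C9 in the product. C5 is the alkylidene carbon: beyond its two ring bonds it carries a double bond to a carbon outside the ring, and that carbon bears a methyl group and a propyl group. C8 bears two hydrogens and has no other substituent.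

The two bonds that break share no atom, so the ring comes apart into two fragments, one holding C5 and O4, the other holding C8 and C9. The first fragment is `CCCC(C)=[C:5]=[O:4]`: C5 now stands between two double bonds, one to O4 and one to the carbon with the methyl and propyl groups. The second fragment is `[CH2:8]=[C:9]=O`: C9 now stands between two double bonds, one to C8 and one to its carbonyl oxygen, and C8 is a methylene end with its two hydrogens.

Counted from the reactant at its lowest located minimum: electronic energies, gas phase, geometries from B3LYP-D3(BJ)/def2-SVP throughout. This step's barrier reads 52.5 kcal/mol at B3LYP/def2-SVP and 52.1 kcal/mol at B3LYP-D3(BJ)/def2-SVP, a move by -0.4 kcal/mol. In its class, 54 steps computed alike, the same change comes to -1.3 kcal/mol in the median and to between -1.8 kcal/mol and -0.9 kcal/mol in eight of ten: this step lies over the upper end of that span. Add the class's median to a barrier at B3LYP/def2-SVP: in eight of ten or more of these steps the sum lay within 0.5 kcal/mol of the barrier at B3LYP-D3(BJ)/def2-SVP; on a next step of the class allow for as much. On this step itself 52.5 kcal/mol with the median added gives 51.2 kcal/mol, 0.9 kcal/mol from the 52.1 kcal/mol at B3LYP-D3(BJ)/def2-SVP: outside that allowance; without the median added the miss is 0.4 kcal/mol; this step is itself among the 54 steps counted.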